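As drawn, `[CH2:2]=[CH:1][CH2:7][S:3][C:9](=[CH2:8])C1CCC1` carries an allyl group on sulfur S3 through the methylene carbon C7, and S3 is bonded to C9, which also bears a terminal methylene C8 and a cyclobutyl ring. The cyclobutyl ring stands on C9 alone and touches neither end of the new bond. In going to `[CH2:7]=[CH:1][CH2:2][CH2:8][C:9](=[S:3])C1CCC1`, C8-C2 forms and S3-C7 breaks. C9-S3 rises to a double bond, as does C7-C1, whereas C8-C9 drops to a single bond, as does C1-C2. At the transition state the reacting atoms form a ring of six atoms in the chair shape.

From the structures alone, the forecaster reasoned that the long, weak bond between sulfur and carbon should stretch readily. It reasoned that the climb should therefore cost less than for the oxygen analogue. The forecaster thought the cyclobutyl group would change this only slightly. For the reaction energy, the forecaster argued that the thiocarbonyl of the product would be a poor pi bond, so that the driving force should be smaller than in the oxygen case.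

A convention comes before any energy: unless something else is named, an energy here is an electronic energy at ωB97M-V/def2-TZVP on geometries from B3LYP-D3(BJ)/def2-SVP in the gas phase, and a barrier is counted from the reactant at its lowest located minimum. For this saddle point the calculation gives a barrier of 25.4 kcal/mol in electronic energy above the reactant at its lowest located minimum at ωB97M-V/def2-TZVP//B3LYP-D3(BJ)/def2-SVP in the gas phase. On the height of the climb, the blind forecast of 25.0 kcal/mol for the barrier in electronic energy above the reactant at its lowest located minimum at ωB97M-V/def2-TZVP//B3LYP-D3(BJ)/def2-SVP in the gas phase lies 0.4 kcal/mol under the calculated value and counts as a hit. The two sides of the step are separated by a reaction energy of -4.5 kcal/mol in electronic energy between the separate, relaxed molecules of the two sides at ωB97M-V/def2-TZVP//B3LYP-D3(BJ)/def2-SVP in the gas phase. The blind forecast of -9.0 kcal/mol for the reaction energy in electronic energy between the separate, relaxed molecules of the two sides at ωB97M-V/def2-TZVP//B3LYP-D3(BJ)/def2-SVP in the gas phase lies 4.5 kcal/mol under the calculated value.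

The same saddle point can be quoted in other kinds of energy. Zero-point energy is the vibrational energy that a molecule keeps even in its lowest vibrational state. Its inclusion leaves a barrier of 25.4 kcal/mol in electronic energy with zero-point energy above the reactant at its lowest located minimum at ωB97M-V/def2-TZVP//B3LYP-D3(BJ)/def2-SVP in the gas phase. Next comes a barrier of 24.7 kcal/mol in enthalpy above the reactant at its lowest located minimum at ωB97M-V/def2-TZVP//B3LYP-D3(BJ)/def2-SVP in the gas phase. With the harmonic thermal terms the result is a barrier of 26.9 kcal/mol in free energy (harmonic, 1 atm) above the reactant at its lowest located minimum at ωB97M-V/def2-TZVP//B3LYP-D3(BJ)/def2-SVP in the gas phase, and going from electronic energy to free energy (harmonic, 1 atm) at B3LYP-D3(BJ)/def2-SVP in the gas phase raises the barrier, counted from the reactant at its lowest located minimum, by 1.5 kcal/mol. Treating the low modes differently yields a barrier of 26.4 kcal/mol in free energy (low modes after Grimme, 1 atm) above the reactant at its lowest located minimum at ωB97M-V/def2-TZVP//B3LYP-D3(BJ)/def2-SVP in the gas phase. The other standard state gives a barrier of 26.9 kcal/mol in free energy (harmonic, 1 M) above the reactant at its lowest located minimum at ωB97M-V/def2-TZVP//B3LYP-D3(BJ)/def2-SVP in the gas phase.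

Turning to the level of theory, on the geometries optimised at B3LYP-D3(BJ)/def2-SVP, the saddle point's and those of the minima on both sides, the barrier in electronic energy above the reactant at its lowest located minimum in the gas phase comes to 18.1 kcal/mol at B3LYP-D3(BJ)/def2-SVP, 21.1 kcal/mol at M06-2X/6-31G(d), 23.9 kcal/mol at ωB97X-D/def2-SVP and 25.4 kcal/mol at ωB97M-V/def2-TZVP. Against the level of the geometry, going from B3LYP-D3(BJ)/def2-SVP to M06-2X/6-31G(d)//B3LYP-D3(BJ)/def2-SVP, in electronic energy in the gas phase, raises the barrier, counted from the reactant at its lowest located minimum, by 3.0 kcal/mol. Likewise, going from B3LYP-D3(BJ)/def2-SVP to ωB97X-D/def2-SVP//B3LYP-D3(BJ)/def2-SVP, in electronic energy in the gas phase, raises the barrier, counted from the reactant at its lowest located minimum, by 5.8 kcal/mol.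

The medium remains. For acetonitrile, going from the gas phase to the SMD (solvation model based on density) continuum model of acetonitrile at B3LYP-D3(BJ)/def2-SVP, in electronic energy, moves the barrier, counted from the reactant at its lowest located minimum, by 0.4 kcal/mol, which counts as about the same. For toluene, going from the gas phase to the SMD (solvation model based on density) continuum model of toluene at B3LYP-D3(BJ)/def2-SVP, in electronic energy, moves the barrier, counted from the reactant at its lowest located minimum, by 0.4 kcal/mol, which counts as about the same.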